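Read `Cl[C:7]#[N+:4][O-:8].[CH2:1]=[O:6]>>Cl[C:7]1=[N:4][O:8][CH2:1][O:6]1` for the bonds to be made and broken: C7-O6 and O8-C1 are the two to make, and no bond is broken outright. The step drawn here, read from left to right, is a 1,3-dipolar cycloaddition of a nitrile oxide to a carbonyl group.

The molecule on the left, `[O-:8][N+:4]#[C:7]Cl`, is a short chain of four heavy atoms: a chlorine on C7, C7 tied to N4 by a triple bond, and N4 tied to O8 by a single bond. N4 carries a formal plus charge and O8 a formal minus charge. C7 has no hydrogen, and the chlorine is the one substituent in this molecule. Its partner, `[CH2:1]=[O:6]`, is formaldehyde: C1 carries two hydrogens and a double bond to O6, and O6 carries nothing else. As drawn, C7 starts with two neighbours and C1 with three, while O8 and O6 each start with one.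

The reacting ends of the nitrile oxide are C7 and O8, with N4 between them. The reacting atoms of the carbonyl group are C1 and O6. The pairing as drawn is crosswise: the carbonyl oxygen O6 bonds to the nitrile carbon C7, and the carbonyl carbon C1 bonds to the oxide oxygen O8. C7-N4 drops from a triple to a double bond. O6-C1 drops to a single bond. O8-N4 is drawn single on both sides of the arrow. Every atom of both molecules stays in the one product, with nothing split off.

That product, `Cl[C:7]1=[N:4][O:8][CH2:1][O:6]1`, is a neutral five-membered ring with C7, N4, O8, C1 and O6 as its ring atoms: C7 bears the chlorine, C1 is a methylene carbon between the two oxygens, and N4 and O8 carry no formal charge.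

Counted from the separated molecules; in this class two molecules meet at the saddle point; all at B3LYP-D3(BJ)/def2-SVP, geometries and harmonic frequencies too, as ideal gases at 298.15 K and 1 atm each. A Gibbs free energy of activation adds to the electronic barrier the changes in zero-point energy, thermal enthalpy and, times minus the temperature, entropy. 6.0 kcal/mol in electronic energy, 19.8 kcal/mol in free energy: a correction of +13.8 kcal/mol. By itself the entropy term is +13.4 kcal/mol: two molecules that moved freely are one unit at the saddle point, and that motion is now vibration. 47 reactions of the class are counted: their median correction is +13.7 kcal/mol, and four of five run from +12.7 kcal/mol to +14.8 kcal/mol; here it lies inside that range. For a further reaction of the class: its electronic barrier plus 13.7 kcal/mol, margin 1.1 kcal/mol: enough in at least four of five counted reactions. Here: 6.0 kcal/mol plus 13.7 kcal/mol makes 19.7 kcal/mol, against 19.8 kcal/mol computed: 0.1 kcal/mol apart, inside the margin.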